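`CC(C)/[CH:8]=[S+:3]/[O-:4].Fc1cccc([CH:6]=[CH2:9])c1>>CC(C)[C@@H:8]1[S:3][O:4][CH2:9][C@H:6]1c1cccc(F)c1`

`CC(C)/[CH:8]=[S+:3]/[O-:4].C1CC1[CH:6]=[CH2:9]>>CC(C)[C@@H:8]1[S:3][O:4][CH2:9][C@H:6]1C1CC1`

As drawn, from left to right, either reaction is a 1,3-dipolar cycloaddition of a sulfine (a thiocarbonyl oxide) to an alkene.

Both reactions start from the same sulfine. C8 carries an isopropyl group and one hydrogen and is double-bonded to S3, which bears the formal positive charge; S3 is bonded to O4, which bears the formal negative charge. The two alkenes are built alike at the reacting end: C9 is a methylene end, double-bonded to C6, and C6 carries one hydrogen and one substituent.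

Two bonds form in either reaction, C8-C6 and O4-C9. No bond is drawn as breaking outright. C8-S3 drops to a single bond, C6-C9 drops to a single bond, and the formal charges on S3 and O4 are gone from the drawn product.

The one thing changed is the substituent on C6. In the 3-fluorophenyl member it is a benzene ring joined to C6, with a fluorine at the meta position of that ring. In the cyclopropyl member it is a three-membered carbon ring joined to C6 through one of its carbons. In both members the group sits directly on C6, an atom that gains a bond.

Each product is a saturated five-membered ring running C8, S3, O4, C9, C6, made of one sulfur, one oxygen and three carbons. The isopropyl group stays on C8 and the varied group stays on C6, so the two stand on neighbouring ring atoms.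

No lower barrier is named where the two lie within 1.0 kcal/mol; either member's barrier starts from the separated molecules; one set of geometries, from B3LYP-D3(BJ)/def2-SVP, serves both levels; the numbers compared are electronic energies in the gas phase. The members are compared by their exo transition states, and the endo ones are left out.

For the 3-fluorophenyl member the barrier at B3LYP/def2-SVP is 18.1 kcal/mol, for the cyclopropyl member it is 21.9 kcal/mol; the gap is 3.8 kcal/mol, and the lower barrier is the 3-fluorophenyl member's.

The 3-fluorophenyl member comes to a barrier of 7.4 kcal/mol at B3LYP-D3(BJ)/def2-SVP, the cyclopropyl member to one of 12.2 kcal/mol: the 3-fluorophenyl member has the lower barrier, by 4.8 kcal/mol.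

The 3-fluorophenyl member's barrier moves by -10.7 kcal/mol from B3LYP/def2-SVP to B3LYP-D3(BJ)/def2-SVP, the cyclopropyl member's by -9.7 kcal/mol; the gap between the two, counted as the cyclopropyl member's barrier less the 3-fluorophenyl member's, changes from +3.8 kcal/mol to +4.8 kcal/mol, by 1.0 kcal/mol.

Across 435 counted pairs of 354 reactions in this class, 10.2 kcal/mol is the median size of a barrier's move and 0.6 kcal/mol that of a gap's; eight of ten gaps move by 1.1 kcal/mol or less; counted over the 280 pairs whose gap is called at B3LYP/def2-SVP: the same order at B3LYP-D3(BJ)/def2-SVP in 250, the other order in none, too close to call in 30; the count takes in this pair too.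

Turning to a further pair of the class, carry the gap over from B3LYP/def2-SVP to B3LYP-D3(BJ)/def2-SVP unchanged and allow 1.1 kcal/mol, which covers eight cases of ten; against a gap's 0.6 kcal/mol, a barrier's own median move is 10.2 kcal/mol: twice as much or more; the 1.1 kcal/mol comes from the spread of the gaps' moves and says nothing of the error of either level.

For this pair the gap's move is 1.0 kcal/mol: within the 1.1 kcal/mol that covers eight cases of ten; the 3-fluorophenyl member has the lower barrier at B3LYP/def2-SVP and at B3LYP-D3(BJ)/def2-SVP alike: the order holds.

How often such an estimate holds was counted on some computed cases of the class; for further cases it may hold less often.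

Oxidised sulfur needs a larger basis than def2-SVP. With the geometries unchanged, a better level, ωB97M-V/def2-TZVP, gives barriers of 18.7 kcal/mol for the 3-fluorophenyl member and 23.4 kcal/mol for the cyclopropyl member.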